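`C[C:4](=[CH2:6])[C:7](F)=[CH2:1].C[CH:8]=[O:2]`

C1-C8 and C6-O2 have to be made in `C[C:4](=[CH2:6])[C:7](F)=[CH2:1].C[CH:8]=[O:2]>>C[C:4]1=[C:7](F)[CH2:1][C@H:8](C)[O:2][CH2:6]1`; what else changes, and how high is the barrier of this step?

The step drawn here, read from left to right, is a hetero-Diels-Alder reaction of a diene with a heterodienophile.

Start with the partners. The diene `[CH2:6]=[C:4](C)[C:7](=[CH2:1])F` is the chain C1=C7-C4=C6, with fluorine on C7 and a methyl group on C4; C1 and C6 are its two methylene ends. The heterodienophile `C[CH:8]=[O:2]` has the double bond C8=O2, and C8 bears a methyl group and one hydrogen. C1-C8 forms between a diene end and the carbonyl carbon, and C6-O2 forms between the other end and the oxygen. C8-O2 drops to a single bond, as do C1-C7 and C4-C6, while C7-C4 rises to a double bond. At the saddle point the reacting atoms form a ring of six atoms, exo with the methyl group on C8 as reference. The product `C[C:4]1=[C:7](F)[CH2:1][C@H:8](C)[O:2][CH2:6]1` has a new six-membered ring of five carbons and O2, and C8 is now a stereocentre.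

In this class two molecules meet at the saddle point; level, geometries and harmonic frequencies: B3LYP-D3(BJ)/def2-SVP; ideal gases, 298.15 K, 1 atm each; barriers count from the separated molecules. The Gibbs free energy of activation is the electronic barrier plus the changes in zero-point energy and thermal enthalpy, plus the entropy term, which is minus the temperature times the change in entropy. The electronic barrier of this step, 21.7 kcal/mol, becomes 36.0 kcal/mol in free energy: the correction amounts to +14.3 kcal/mol. The entropy term alone comes to +13.2 kcal/mol: at the saddle point two molecules move as one unit, and free motion has turned into vibration. Among 630 steps of this class the correction runs from +14.2 kcal/mol to +15.9 kcal/mol in four cases of five, with +15.1 kcal/mol as its median; the step told here lies inside that range. With 15.1 kcal/mol added, the electronic barrier met the barrier in free energy within 0.9 kcal/mol in at least four of five counted steps; the same serves for a further step of the class. Applied here the rule yields 36.8 kcal/mol, the calculation 36.0 kcal/mol; that leaves 0.8 kcal/mol, which is inside the margin.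

How often such an estimate holds was counted on some computed cases of the class; for further cases it may hold less often.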